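`Fc1cc(F)cc([C:5]#[N+:4][N-:3][C:1](c2ccccc2)=[O:7])c1`

A difluorophenyl group sits on C5 and an unsubstituted phenyl group sits on C1 in the reaction as drawn: `Fc1cc(F)cc([C:5]#[N+:4][N-:3][C:1](c2ccccc2)=[O:7])c1>>Fc1cc(F)cc(-[c:5]2[o:7][c:1](-c3ccccc3)[n:3][n:4]2)c1`.

The step drawn here, read from left to right, is a ring closure of an N-acyl nitrile imine to a 1,3,4-oxadiazole.

On the left, the two fluorine atoms stand meta to C5 on their ring, and C5 carries that ring and a triple bond to N4. N4 bears a formal positive charge and N3 a formal negative charge. N3 has a single bond to N4 and a single bond to C1. C1 is a carbonyl carbon: it holds the phenyl group, N3 and a double bond to O7. O7 has no bond to C5 in the reactant, and it is the one atom of the chain that ends without a further partner. On the right stands a neutral molecule with a five-membered ring made up of C5, O7, C1, N3 and N4, which is two carbons, two nitrogens and one oxygen. The bond that forms is C5-O7, and it joins the carbonyl oxygen to the carbon bearing the difluorophenyl group. C1-O7 drops to a single bond. N3-C1 rises to a double bond. C5-N4, triple in the reactant, is a double bond in the Kekulé drawing of the product. Neither formal charge remains on the right.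

The level is B3LYP-D3(BJ)/def2-SVP throughout, and the kind of energy is electronic; every barrier is taken from the reactant at its lowest located minimum; the structures are the gas-phase ones throughout, and a solvent model is laid on them in single-point calculations. For this step a barrier of 6.3 kcal/mol in the gas phase stands beside one of 8.0 kcal/mol in a conductor-like polarizable continuum model of acetonitrile, and the shift is +1.7 kcal/mol. Taking the 134 counted steps of the class together, the same change of medium shifts the barrier by +1.5 kcal/mol in the median, and by +0.6 kcal/mol to +1.9 kcal/mol in eight of ten; this step is one of the counted; it lies within that span. Should a further step of the class come up, add 1.5 kcal/mol to the value in the gas phase, and the result estimates that step's barrier in the conductor-like model of acetonitrile, in most cases within 0.9 kcal/mol (so far does the span reach from its median); what the margin covers is the shift's spread among the counted steps, not a model's error; more than half of the median shift is margin here (0.9 kcal/mol of 1.5 kcal/mol): the direction carries to a further step, the size much less so. On the present step 6.3 kcal/mol plus 1.5 kcal/mol comes out at 7.8 kcal/mol, and the calculation in the conductor-like model of acetonitrile has 8.0 kcal/mol, a distance of 0.2 kcal/mol, inside the margin; had nothing been added, 1.7 kcal/mol would lie between the two.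

How often such an estimate holds was counted on some computed cases of the class; for further cases it may hold less often.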